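The bonds to make and break stand in this drawing: `C[N:2]=[N+:3]=[N-:8].CC(=O)N(C)C[C:9]#[CH:4]>>CC(=O)N(C)C[c:9]1[n:8][n:3][n:2](C)[cH:4]1`. N2-C4 forms between the methylated nitrogen of the azide and the terminal carbon of the alkyne, N8-C9 forms between the end nitrogen of the azide and the substituted alkyne carbon, and no bond breaks outright. One molecule is methyl azide, a chain of three nitrogens in a row. N2 carries the methyl group and is drawn doubly bonded to N3, the middle nitrogen, which holds a formal positive charge. N3 is in turn doubly bonded to N8, which holds a formal negative charge. The other molecule is a terminal alkyne. C4 is the end carbon of its triple bond and bears the hydrogen. C9 is the inner carbon and bears a methylene group, and that methylene leads on to an amide nitrogen carrying a methyl group and an acetyl group. The product holds a new five-membered ring of N2, N3, N8, C9 and C4, with the methyl group on N2, the hydrogen on C4 and the methylene group on C9.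

This reaction's class has a card (the numbers of one class's reactions, counted together), which rests on 37 reactions of our own computing; each is, as drawn, a 1,3-dipolar cycloaddition of an azide to an alkyne; they all pair an azide with a terminal alkyne; the card takes, of each reaction, the path that bonds the substituted carbon of the alkyne to the terminal nitrogen of the azide. The card's reactions differ from one another in the group on the azide's nitrogen and the group on the methylene carbon beside a terminal triple bond; in all else that is drawn they are alike. Measured from the separated molecules, every barrier here is an electronic energy at ωB97M-V/def2-TZVP//B3LYP-D3(BJ)/def2-SVP in the gas phase. From 17.6 kcal/mol to 20.5 kcal/mol run the middle eight tenths of the card's barriers; the median of all is 19.4 kcal/mol. The card checks itself: one member is left out and estimated by the median of the rest, and so each in turn; the mean miss is 0.8 kcal/mol, and for 89% of the members the estimate comes within two kcal/mol. The other members' median gives this reaction 19.4 kcal/mol. This reaction's own calculation finds a barrier of 17.9 kcal/mol. Against the card's middle eight tenths this barrier lies inside the span. The estimate is 1.5 kcal/mol too high; this miss is larger than the card's mean error, 0.8 kcal/mol. At the saddle point, N2-C4 spans 2.15 Å to 2.21 Å over the card's middle eight tenths, is estimated at 2.18 Å and calculated at 2.18 Å; N8-C9 spans 2.17 Å to 2.24 Å over the card's middle eight tenths, is estimated at 2.20 Å and calculated at 2.20 Å. The two forming bonds are equally long to within 0.03 Å, in the estimate and in the calculation.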